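Look at the groups next to the reacting atoms in `CO/[N:4]=[C:3](\C)[C:1](=O)O>>CO/[N+:4]([C:1](=O)O)=[C-:3]\C`: a methoxy group on the nitrogen N4, a methyl group and a carboxyl group on the carbon C3. The steps classed with this one are steps that start from one molecule, taken from two public data sets and computed anew; they share one pattern of bonds with it: a carbon-nitrogen bond forms and a carbon-carbon bond breaks. In the steps of one class the same bonds change and the same ones share an atom; the members have at most 10 non-hydrogen atoms.

What is the reactant? It is an open-chain carboxylic acid with no formal charge on any atom. Its carboxyl carbon is C1, which holds a doubly bonded oxygen and a hydroxyl group, and a single bond joins it to C3. A double bond joins C3 to N4, and you can read the three reacting atoms along the chain in the order C1, C3, N4. Which bonds change? Two, and C1 is the atom they share: the C1-C3 bond breaks and the C1-N4 bond forms, in the same step. Where does the carboxyl group end up? On N4. What is new in the product? N4 now bears the carboxyl group beside its methoxy group and carries a formal positive charge, while C3, with the methyl group and the double bond to N4 as its two remaining links, carries a formal negative charge.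

In this class one molecule passes through the saddle point; its barriers here are measured from the minimum at the reactant end of the path, at B3LYP-D3(BJ)/def2-SVP, gas phase, on that level's own geometries and harmonic frequencies. A barrier with zero-point energy is the electronic barrier plus the change in the energy that vibrations retain at absolute zero. The electronic barrier of this step, 70.9 kcal/mol, becomes 68.5 kcal/mol with zero-point energy: the correction amounts to -2.4 kcal/mol. Four in five of 250 counted steps of the class show a correction from -3.1 kcal/mol to -1.7 kcal/mol, median -2.1 kcal/mol; this step's correction lies inside that range. The rule to carry over: electronic barrier less 2.1 kcal/mol gives the barrier with zero-point energy, within 1.0 kcal/mol for at least four in five counted steps. Here: 70.9 kcal/mol less 2.1 kcal/mol leaves 68.8 kcal/mol, against 68.5 kcal/mol computed: 0.3 kcal/mol apart, inside the margin.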